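In `C[S@@:8]([CH2:5][C:9](C1CCC1)=[CH2:2])=[O:1]>>C[S:8][O:1][CH2:2][C:9](C1CCC1)=[CH2:5]`, the sulfur S8 carries a methyl group, the oxygen O1 and the methylene carbon C5, and the reactant is a sulfoxide whose configuration at S8 is drawn explicitly. C5 is joined to C9, which bears a cyclobutyl group and is doubly bonded to the terminal methylene carbon C2. Of the three carbons C5, C9 and C2, the middle one holds the cyclobutyl group, and neither end carbon bears a further carbon group. The reaction moves the sulfur-containing group from one end of this three-carbon unit to the other, with oxygen as the new point of attachment. At C2 the new bond C2-O1 forms, and at C5 the bond C5-S8 breaks; the transition state holds these reacting atoms, with S8 and C9, in a ring of five atoms. S8-O1 drops to a single bond, C2-C9 drops to a single bond, and C9-C5 rises to a double bond. The product is a sulfenate ester, in which O1 links S8 to C2, and C5 is the new terminal methylene carbon. 32 reactions that we have computed ourselves make up a card (a summary in numbers, counted over reactions of one class) of this reaction's class: each is, as drawn, a [2,3]-sigmatropic rearrangement of an allylic sulfoxide or selenoxide (the Mislow-Evans type); they all start from allyl methyl sulfoxide, an allyl methyl sulfoxide with a group on the middle carbon, an (E) group on the far end carbon or two methyl groups on the far end carbon of the allyl part, or a sulfoxide with an unsubstituted allyl group and a carbon group other than methyl on sulfur; their size: 6 to 11 non-hydrogen atoms in all. The setting: electronic energy, ωB97M-V/def2-TZVP//B3LYP-D3(BJ)/def2-SVP, the gas phase; a barrier is measured from the minimum at the reactant end of the path. The barriers on the card centre on a median of 25.6 kcal/mol and, for eight of ten, stay between 23.8 kcal/mol and 28.6 kcal/mol. Tried on its own members, each left out in turn, the median of the others misses the calculated barrier by 1.6 kcal/mol on the mean; 75% of these estimates lie within two kcal/mol. Without this reaction in the count the card's median, its estimate, is 25.6 kcal/mol. Computed, this reaction's barrier comes to 27.4 kcal/mol. Held against the range that eight in ten of the card's barriers fill, this barrier lies inside it. The estimate missed by 1.8 kcal/mol, too low; that is about as large as the card's mean error of 1.6 kcal/mol. At the saddle point, in eight of ten of the card's reactions C2-O1 measures between 2.02 Å and 2.12 Å; the card's estimate is 2.07 Å, the calculated length 2.11 Å; in eight of ten of the card's reactions C5-S8 measures between 2.42 Å and 2.54 Å; the card's estimate is 2.48 Å, the calculated length 2.49 Å.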